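Which carbon of the alkene ends up bonded to the anionic nitrogen of the dipole?

The dipole `O=C1CC[N+:2](=[CH2:9])[N-:5]1` meets the alkene `CO/[CH:3]=[CH:7]/C`. In the dipole, C9 is a methylene end, doubly bonded to the cationic N2; N2 is bonded to the anionic N5, and N5 to the carbonyl carbon of the ring. In the alkene, C3 carries the methoxy group, C7 carries the methyl group, and a double bond joins the two.

The two ends of the dipole can meet the two ends of the alkene in two ways. One orientation is `O=C1CC[N+:2](=[CH2:9])[N-:5]1.CO/[CH:3]=[CH:7]/C>>CO[C@H:3]1[N:5]2C(=O)CC[N:2]2[CH2:9][C@@H:7]1C`: C9-C7 forms and N5-C3 forms. It leads to `CO[C@@H]1[C@@H](C)CN2CCC(=O)N12`, in which the methoxy-bearing carbon is bonded to a ring nitrogen. The other orientation is `O=C1CC[N+:2](=[CH2:9])[N-:5]1.CO/[CH:3]=[CH:7]/C>>CO[C@@H:3]1[CH2:9][N:2]2CCC(=O)[N:5]2[C@H:7]1C`: C9-C3 forms and N5-C7 forms. It leads to `CO[C@@H:3]1[CH2:9][N:2]2CCC(=O)[N:5]2[C@H:7]1C`, in which the methyl-bearing carbon is bonded to a ring nitrogen. In both, C9-N2 drops to a single bond, and the double bond of the alkene drops to a single bond as well.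

The names of the four paths carry this choice. Methyl-bearing carbon at carbon means that C7 meets C9; methyl-bearing carbon at nitrogen means that C7 meets N5. Each orientation then has two shapes of transition state, endo and exo, named for the methyl group, and the two shapes lead to the same drawn product. Which orientation comes with the smaller barrier, and which shape within it? And what sets the four transition states apart?

By bond order is meant the Wiberg bond order in the IAO basis, by charge the IAO charge, at B3LYP-D3(BJ)/def2-SVP. How far have the new bonds come at each saddle point? Start with the orientation that joins C9 to C7. The two forming bonds have made 35% of their change in bond order on average at the transition state of the exo methyl-bearing carbon at carbon path, and the transition state of the exo methyl-bearing carbon at carbon path is early. For its endo twin, the two forming bonds have made 31% of their change in bond order on average at the transition state of the endo methyl-bearing carbon at carbon path, and the transition state of the endo methyl-bearing carbon at carbon path is early.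

Then the orientation that joins C9 to C3. The two forming bonds have made 34% of their change in bond order on average at the transition state of the exo methyl-bearing carbon at nitrogen path, and the transition state of the exo methyl-bearing carbon at nitrogen path is early. For its endo twin, the two forming bonds have made 41% of their change in bond order on average at the transition state of the endo methyl-bearing carbon at nitrogen path, and the transition state of the endo methyl-bearing carbon at nitrogen path is central.

Now the heights of these four saddle points. Energies are given in electronic energy at ωB97M-V/def2-TZVP//B3LYP-D3(BJ)/def2-SVP in the gas phase and a barrier is counted from the separated molecules, unless something else is named. In rising order of the barrier in electronic energy above the separated molecules at ωB97M-V/def2-TZVP//B3LYP-D3(BJ)/def2-SVP in the gas phase: the endo methyl-bearing carbon at carbon path, 7.4 kcal/mol; the exo methyl-bearing carbon at carbon path, 10.1 kcal/mol; the exo methyl-bearing carbon at nitrogen path, 12.4 kcal/mol; the endo methyl-bearing carbon at nitrogen path, 16.2 kcal/mol. The series has a range of 8.8 kcal/mol between the lowest and the highest value of the barrier in electronic energy above the separated molecules at ωB97M-V/def2-TZVP//B3LYP-D3(BJ)/def2-SVP in the gas phase in the series.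

Within the pair that joins C9 to C7, the barrier in electronic energy above the separated molecules at ωB97M-V/def2-TZVP//B3LYP-D3(BJ)/def2-SVP in the gas phase of the exo methyl-bearing carbon at carbon path lies 2.7 kcal/mol above that of the endo methyl-bearing carbon at carbon path, and the endo methyl-bearing carbon at carbon path is favoured over the exo methyl-bearing carbon at carbon path, of the paths computed. Across the two orientations, the barrier in electronic energy above the separated molecules at ωB97M-V/def2-TZVP//B3LYP-D3(BJ)/def2-SVP in the gas phase of the endo methyl-bearing carbon at carbon path lies 5.0 kcal/mol below that of the exo methyl-bearing carbon at nitrogen path. Between the two endo paths, the barrier in electronic energy above the separated molecules at ωB97M-V/def2-TZVP//B3LYP-D3(BJ)/def2-SVP in the gas phase of the endo methyl-bearing carbon at carbon path lies 8.8 kcal/mol below that of the endo methyl-bearing carbon at nitrogen path.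

How evenly do the two new bonds grow at each transition state? In rising order of the synchronicity at the transition state: the endo methyl-bearing carbon at carbon path, 0.63, and the exo methyl-bearing carbon at carbon path, 0.68, about the same; the exo methyl-bearing carbon at nitrogen path, 0.80, and the endo methyl-bearing carbon at nitrogen path, 0.83, about the same. And within the pair that joins C9 to C7, which new bond has come further? At the transition state of the endo methyl-bearing carbon at carbon path, N5-C3 is less advanced than C9-C7, and at the transition state of the exo methyl-bearing carbon at carbon path, N5-C3 is less advanced than C9-C7.

Next comes N5, the atom with the formal negative charge in the dipole. In rising order of the charge on N5 at the transition state: the endo methyl-bearing carbon at carbon path, -0.35 e, and the exo methyl-bearing carbon at carbon path, -0.35 e, about the same; the exo methyl-bearing carbon at nitrogen path, -0.31 e, and the endo methyl-bearing carbon at nitrogen path, -0.30 e, about the same. Does the charge on N5 at the transition state go along with the barrier?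

Among the four paths, in every pair that differs in both, the lower barrier in electronic energy above the separated molecules at ωB97M-V/def2-TZVP//B3LYP-D3(BJ)/def2-SVP in the gas phase goes with the more negative charge on N5 at the transition state; in two further pairs the barrier differs though that charge does not.

Now the reaction energies. In rising order of the reaction energy in electronic energy between the separate, relaxed molecules of the two sides at ωB97M-V/def2-TZVP//B3LYP-D3(BJ)/def2-SVP in the gas phase: the endo methyl-bearing carbon at carbon path, -47.0 kcal/mol, and the exo methyl-bearing carbon at carbon path, -47.0 kcal/mol, about the same; the exo methyl-bearing carbon at nitrogen path, -44.0 kcal/mol; the endo methyl-bearing carbon at nitrogen path, -42.9 kcal/mol. Does the reaction energy go along with the barrier here?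

Among the four paths, in every pair that differs in both, the lower barrier in electronic energy above the separated molecules at ωB97M-V/def2-TZVP//B3LYP-D3(BJ)/def2-SVP in the gas phase goes with the lower reaction energy between the separate, relaxed molecules of the two sides; in one further pair the barrier differs though the reaction energy does not.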